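How high is the barrier for this pair of molecules, and what can I carry from it to a further reaction of the same class?

Start with the groups that sit on the reacting atoms, and read them off the reaction as drawn: `[CH:8]#[N+:9][CH2-:4].C[N:7](C)/[CH:1]=[CH:6]/C=O>>C[N:7](C)[C@H:1]1[CH2:4][N:9]=[CH:8][C@@H:6]1C=O`. As drawn, from left to right, this step is a 1,3-dipolar cycloaddition of a nitrile ylide to an alkene.

Take the ylide. It is a chain of three atoms: C8, N9 and C4. C8 carries one hydrogen and a triple bond to N9. N9 carries the positive formal charge and has nothing on it beyond its two neighbours. C4 is a methylene end with the negative formal charge. Both ends of the chain are therefore carbon atoms, and they are the atoms that react.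

Now the alkene. Its double bond joins C1 and C6, and each of these carbons carries one hydrogen. C1 also carries the dimethylamino group, through N7. C6 also carries an aldehyde group. The two ends of the alkene thus differ: one bears a nitrogen, the other a carbonyl carbon.

Which atoms pair up? The labels answer that: C8 meets C6, and C4 meets C1. Two bonds form, C8-C6 and C4-C1, and C6-C1 drops to a single bond. Every atom of both molecules stays in the product.

That product has a new ring of five atoms, four carbons and one nitrogen: C1, C4, N9, C8 and C6. The formal charges are gone, and the carbon-nitrogen triple bond of the ylide now stands as a double bond inside the ring. C1 keeps its dimethylamino group, C6 keeps its aldehyde group, and both carbons are now stereocentres.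

B3LYP-D3(BJ)/def2-SVP for energies, geometries and harmonic frequencies alike, ideal gases at 298.15 K and 1 atm each; in this class two molecules meet at the saddle point, and barriers count from the separated molecules. A Gibbs free energy of activation adds to the electronic barrier the changes in zero-point energy, thermal enthalpy and, times minus the temperature, entropy. 8.4 kcal/mol in electronic energy, 21.8 kcal/mol in free energy: a correction of +13.4 kcal/mol. By itself the entropy term is +13.0 kcal/mol: two molecules that moved freely are one unit at the saddle point, and that motion is now vibration. 104 reactions of the class are counted: their median correction is +13.2 kcal/mol, and four of five run from +12.6 kcal/mol to +13.8 kcal/mol; here it lies inside that range. Among these reactions a correction of +13.2 kcal/mol brought the electronic barrier to the one in free energy, within a margin of 0.6 kcal/mol, in at least four cases in five. Here: 8.4 kcal/mol plus 13.2 kcal/mol makes 21.6 kcal/mol, against 21.8 kcal/mol computed: 0.2 kcal/mol apart, inside the margin.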